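`Br[C:8]([CH:4]=[CH2:5])=[CH2:1].CN(C)C(=O)[CH:9]=[CH2:6]>>CN(C)C(=O)[C@H:9]1[CH2:1][C:8](Br)=[CH:4][CH2:5][CH2:6]1`

`Br[C:8]([CH:4]=[CH2:5])=[CH2:1].NC(=O)[CH:9]=[CH2:6]>>NC(=O)[C@H:9]1[CH2:1][C:8](Br)=[CH:4][CH2:5][CH2:6]1`

Read from left to right, both reactions drawn here are of one class: each is a Diels-Alder reaction.

Single change between the two structures: the group on C9. In the dimethylcarbamoyl member it is a carbonyl carbon whose nitrogen carries two methyl groups; in the carbamoyl member that nitrogen carries two hydrogens. Either way the group sits directly on C9, an atom that takes on a new bond. Both members use one diene, the four-carbon chain C1, C8, C4, C5, with double bonds C8-C1 and C5-C4 and a bromine on C8. The dienophile in each is the alkene C6-C9, with C6 a methylene end and C9 holding the group. Two bonds form, C5-C6 and C1-C9, joining the diene's ends to the two alkene carbons. No bond breaks in the drawing. C8-C1 drops to a single bond, C5-C4 drops to a single bond, C6-C9 drops to a single bond, and C4-C8 rises to a double bond. Each product is a cyclohexene, ring order C9, C1, C8, C4, C5, C6, with its ring double bond at C4-C8 and the bromine on C8. The dimethylcarbamoyl member ends with the dimethylcarbamoyl group on C9, the carbamoyl member with the carbamoyl group there.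

The zero of both barriers is the separated molecules; one set of geometries, from B3LYP-D3(BJ)/def2-SVP, serves both kinds of energy, and the harmonic frequencies come from there too; all barriers here come from one level, B3LYP-D3(BJ)/def2-SVP, in the gas phase; a gap is called only where it is larger than 1.0 kcal/mol; a free energy here means 298.15 K and an ideal gas at 1 atm for every molecule; at the saddle point the two molecules move as one: of two molecules' translation and rotation only one molecule's is left, and the free energy counts that loss where the electronic energy does not.

The dimethylcarbamoyl member's barrier stands at 9.1 kcal/mol and the carbamoyl member's at 11.0 kcal/mol in electronic energy; between the two lies a gap of 1.9 kcal/mol, the dimethylcarbamoyl member being the lower.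

The dimethylcarbamoyl member comes to a barrier of 25.1 kcal/mol in free energy, the carbamoyl member to one of 26.3 kcal/mol; between the two lies a gap of 1.2 kcal/mol, the dimethylcarbamoyl member being the lower.

Between electronic energy and free energy the two barriers move by +16.0 kcal/mol (the dimethylcarbamoyl member) and +15.3 kcal/mol (the carbamoyl member); the gap, the carbamoyl member's barrier less the dimethylcarbamoyl member's, goes from +1.9 kcal/mol to +1.2 kcal/mol: a move of 0.7 kcal/mol.

Across 3,505 counted pairs of 3,749 reactions in this class, a barrier's move has a median size of 15.0 kcal/mol, a gap's move one of 0.3 kcal/mol, and eight of ten gaps move by no more than 0.7 kcal/mol; among the 2,051 pairs with a called gap in electronic energy the order is the same in free energy for 1,832, the other way round for 1 and too close to call for 218; this pair is one of those counted.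

If a further pair of this class is in question, the gap in free energy is usually found within 0.7 kcal/mol of the gap in electronic energy; a single barrier is another matter: its median move, 15.0 kcal/mol, is at least twice the gap's, 0.3 kcal/mol; these numbers leave aside how near the harmonic treatment comes to the truth.

This pair's own move of the gap, 0.7 kcal/mol, lies within the 0.7 kcal/mol of eight in ten; the dimethylcarbamoyl member has the lower barrier in electronic energy and in free energy alike: the order holds.

How often such an estimate holds was counted on some computed cases of the class; for further cases it may hold less often.

The members are compared by their endo transition states, and the exo ones are left out. Outside that comparison, on the same geometries, the more reliable ωB97M-V/def2-TZVP gives electronic barriers of 16.1 kcal/mol for the dimethylcarbamoyl member and 17.8 kcal/mol for the carbamoyl member.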